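Start with what is drawn. The reactant `O/[N:6]=[C:2](/O)[C:4](=[O:5])[NH2:7]` is a short chain. C2 carries a hydroxyl group, is double-bonded to N6, and is single-bonded to C4. N6 carries a hydroxyl group of its own. C4 is double-bonded to O5 and holds the amino nitrogen N7. The product `O[N:6]([C:2](O)=[C:4]=[O:5])[NH2:7]` has the same atoms, with N7 in a new place. It now sits on N6, and C4 is left with only C2 and O5 as neighbours.

Reading one drawing against the other gives the bond changes. N7-N6 forms. C4-N7 breaks. C2-N6 drops to a single bond, and C2-C4 rises to a double bond, so that C2, C4 and O5 end up as a chain of two double bonds. The amino group has moved from C4, past C2, onto N6. On its way N7 is in contact with both C4 and N6, and with C2 between them that closes a ring of four atoms at the transition state: N7, C4, C2 and N6. O5 stands outside that ring.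

How high is the barrier for such a shift? Before turning to this molecule's own calculation, one can ask what related reactions cost. For the energies that come now, barriers are counted from the minimum at the reactant end of the path; unless something else is named they are given in electronic energy, in the gas phase, at ωB97M-V/def2-TZVP//B3LYP-D3(BJ)/def2-SVP.

What makes these reactions one class: N7-N6 forms, C4-N7 breaks, and C2-C4 and C4-O5 and C2-N6 change their bond order; one reactant molecule; the RGD1 data set, computed anew at B3LYP-D3(BJ)/def2-SVP. Nothing else is shared by rule. The numbers of the class are counted over 43 of the reactions of this class from the RGD1 data set that we have computed anew, each with a path of our own that joins its two ends.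

The anchor from that set is a median barrier of the class of 86.4 kcal/mol in electronic energy above the minimum at the reactant end of the path. Toward the top of the spread stands a 90th-percentile barrier of the class of 97.6 kcal/mol. The products of the set are costly as well, with a median reaction energy of the class of 54.1 kcal/mol in electronic energy.

What does the card say for this particular molecule when it is kept out of the count? Here the class card's estimate of 86.3 kcal/mol for the barrier in electronic energy above the minimum at the reactant end of the path at ωB97M-V/def2-TZVP//B3LYP-D3(BJ)/def2-SVP in the gas phase, made without this reaction, came out 10.1 kcal/mol too low. How good is this way of estimating over the whole set? The count over the set yields a mean absolute error of 9.7 kcal/mol for the card's own estimate of the barrier in electronic energy (the median of the other members), each member left out in turn.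

Now the molecule itself. Its own path has a 96.4 kcal/mol barrier in electronic energy above the minimum at the reactant end of the path at ωB97M-V/def2-TZVP//B3LYP-D3(BJ)/def2-SVP in the gas phase. Going from `NC(=O)/C(O)=N\O` to `NN(O)C(O)=C=O` comes with a reaction energy of 62.3 kcal/mol in electronic energy between the minima at the two ends of the path at ωB97M-V/def2-TZVP//B3LYP-D3(BJ)/def2-SVP in the gas phase. As for where the saddle point lies on the path, this is a central transition state.

That leaves the geometry of the four-atom ring. How long are the two bonds to N7 while the amino group is in transit? The set supplies a median N7-N6 length of 1.81 Å at the transition states of the class and a median C4-N7 length of 1.57 Å, and for the breaking bond also a 90th-percentile C4-N7 length of 1.95 Å. For the new bond, the class card's estimate of 1.81 Å for N7-N6 at the transition state, made without this reaction, came out 0.06 Å too short. For the old one, the class card's estimate of 1.57 Å for C4-N7 at the transition state, made without this reaction, came out 0.02 Å too long. The optimised saddle point of this reaction has 1.87 Å for N7-N6 and 1.55 Å for C4-N7 at the transition state.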